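I start with what is drawn. The azide is `N#Cc1ccc([N:9]=[N+:3]=[N-:1])cc1`. N9 is bonded to the benzene ring, and that ring carries a cyano group opposite N9. N3 sits in the middle of the azide with a formal positive charge. N1 is the free end with a formal negative charge. The alkene is `COC[CH:6]=[CH2:4]`. C4 is a plain methylene end. C6 bears one hydrogen and the methoxymethyl group.

Now the product, `COC[C@@H:6]1[N:9](c2ccc(C#N)cc2)[N:3]=[N:1][CH2:4]1`. I trace the connections. N9-C6 is a new bond. N1-C4 is a new bond. That makes two bonds that form, and none breaks outright. C6-C4 drops to a single bond. N9-N3 drops to a single bond. The product ring has five members as drawn: C6, N9, N3, N1, C4. The aryl nitrogen ends up next to the carbon with the methoxymethyl group. At the saddle point the reacting atoms form a ring of five atoms.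

So the step is settled. The energy question is open. How high is the barrier? And how does the number depend on the level that is named beside it? I fix the convention before I quote anything: the level is B3LYP-D3(BJ)/def2-SVP in the gas phase and the energies are given in electronic energy, unless something else is named; a barrier is counted from the separated molecules.

The saddle point and the minima on both sides were optimised at that level. There the step has a barrier in electronic energy above the separated molecules at B3LYP-D3(BJ)/def2-SVP in the gas phase that comes to 9.7 kcal/mol. For the product side I note a -31.0 kcal/mol reaction energy in electronic energy between the separate, relaxed molecules of the two sides at B3LYP-D3(BJ)/def2-SVP in the gas phase.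

Every other level is a single point on those structures. I take them in the order of their names. What comes out when the name lacks the D3(BJ) part and the basis set stays? The computed value is a barrier in electronic energy above the separated molecules at B3LYP/def2-SVP//B3LYP-D3(BJ)/def2-SVP in the gas phase that comes to 19.4 kcal/mol. As for the shift, set against B3LYP-D3(BJ)/def2-SVP, B3LYP/def2-SVP//B3LYP-D3(BJ)/def2-SVP raises the barrier, counted from the separated molecules, by 9.6 kcal/mol, both in electronic energy in the gas phase. The step then shows a -23.9 kcal/mol reaction energy in electronic energy between the separate, relaxed molecules of the two sides at B3LYP/def2-SVP//B3LYP-D3(BJ)/def2-SVP in the gas phase.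

Next I keep the original functional name and change the basis set. That single point yields a barrier in electronic energy above the separated molecules at B3LYP-D3(BJ)/def2-TZVP//B3LYP-D3(BJ)/def2-SVP in the gas phase that comes to 13.9 kcal/mol. Here, set against B3LYP-D3(BJ)/def2-SVP, B3LYP-D3(BJ)/def2-TZVP//B3LYP-D3(BJ)/def2-SVP raises the barrier, counted from the separated molecules, by 4.2 kcal/mol, both in electronic energy in the gas phase. Beside it stands a -24.5 kcal/mol reaction energy in electronic energy between the separate, relaxed molecules of the two sides at B3LYP-D3(BJ)/def2-TZVP//B3LYP-D3(BJ)/def2-SVP in the gas phase.

One level is left. I write down a barrier in electronic energy above the separated molecules at ωB97M-V/def2-TZVP//B3LYP-D3(BJ)/def2-SVP in the gas phase that comes to 16.2 kcal/mol. With it comes a -33.4 kcal/mol reaction energy in electronic energy between the separate, relaxed molecules of the two sides at ωB97M-V/def2-TZVP//B3LYP-D3(BJ)/def2-SVP in the gas phase. For this level, set against B3LYP-D3(BJ)/def2-SVP, ωB97M-V/def2-TZVP//B3LYP-D3(BJ)/def2-SVP raises the barrier, counted from the separated molecules, by 6.5 kcal/mol, both in electronic energy in the gas phase.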